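Bonds for this step, read off `[CH2:1]=[O+:2][O-:5].Brc1ccc(C[OH:7])cc1>>Brc1ccc(C[O:7][CH2:1][O:2][OH:5])cc1`: C1-O7 and O5-H7 are to be made, O7-H7 is to be broken.

As drawn, from left to right, this step is an addition of the O-H bond of a single water or alcohol molecule across a carbonyl oxide, computed in the gas phase.

Left side, the small partner: C1 carries two hydrogens and a double bond to O2, O2 has a formal plus charge and is joined to O5, and O5 has a formal minus charge. The other partner is para-bromobenzyl alcohol: a benzene ring with bromine on one carbon and, para to it, a benzylic methylene carrying O7, with H7 on O7. Right side, one molecule: a hydroperoxide with an open chain running from the benzylic methylene through O7, C1, O2 and O5 to H7. C1-O2 drops to a single bond, and the formal charges on O2 and O5 are gone. The alcohol oxygen O7 lands on the carbon end of the carbonyl oxide, and H7 passes from O7 to the terminal oxygen O5. O7 now has two carbon neighbours, the benzylic one and C1: an ether oxygen. C1 has two oxygen neighbours, O7 and O2, beside its two hydrogens.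

By reaction energy is meant the difference between the separate, relaxed molecules of the two sides; one set of geometries, optimised at B3LYP-D3(BJ)/def2-SVP, serves both levels; the energies are electronic, in the gas phase. The reaction energy of this step is -57.7 kcal/mol at M06-2X/def2-TZVP, -56.0 kcal/mol at ωB97M-V/def2-TZVP: a shift of +1.7 kcal/mol. Among the 95 steps counted for this class, the shift has a median of +1.6 kcal/mol, eight of ten from +0.5 kcal/mol to +2.2 kcal/mol; this step is among those counted and lies inside that span. For a further step of this class, its reaction energy at M06-2X/def2-TZVP plus 1.6 kcal/mol stands for the one at ωB97M-V/def2-TZVP, give or take 1.1 kcal/mol (how far that span reaches from its median); what the margin covers is the shift's spread among the counted steps, not the error of either level. Worked on this step, -57.7 kcal/mol plus 1.6 kcal/mol makes -56.1 kcal/mol; at ωB97M-V/def2-TZVP the calculation gives -56.0 kcal/mol, 0.1 kcal/mol away, inside the margin.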